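`C[N:1](N)[CH2:9][C:3](C)(O)[OH:4]`

As drawn, C3 carries a methyl group and two hydroxyl groups, and the oxygen of one of these hydroxyl groups is O4. Its neighbour C9 is a methylene carbon bound to N1, and N1 also bears a methyl group and an amino group. The reaction under discussion is `C[N:1](N)[CH2:9][C:3](C)(O)[OH:4]>>C[N:1](N)[C:3](C)(O)[CH2:9][OH:4]`. Two bonds form, C3-N1 and C9-O4, and two bonds break, C3-O4 and C9-N1. N1 and O4 thus exchange places across the carbon-carbon bond, and the reacting atoms form a ring of four atoms at the transition state. In the product, C3 holds N1, the methyl group and the remaining hydroxyl group, while C9 holds O4.

From these structures alone, a forecaster could reason as follows. The forecaster judged such an exchange to be costly, since both migrating groups would have to bridge the carbon-carbon bond and two strong sigma bonds would stretch at once. It reasoned that the lone pairs of the remaining hydroxyl group would stabilise positive charge developing at C3, so the loss of O4 should lead. N1 would then slide toward C3, and O4 would close on C9 as C9-N1 let go. It concluded that C3-O4 would change ahead of C3-N1. The path should therefore run in two stages: a stretch of the carbon-oxygen bond with bridging by nitrogen, then reattachment of the hydroxyl group at C9 with release of the original carbon-nitrogen bond. The forecaster argued that reactant and product were of comparable stability, so the transition state should sit near the middle of the path.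

The calculation can now be followed from the reactant end of the path. Barriers are counted from the minimum at the reactant end of the path; unless something else is named they are given in electronic energy, in the gas phase, at B3LYP-D3(BJ)/def2-SVP. For the bonds, the bond orders are of Wiberg's kind, in the IAO basis and the charges are IAO charges. The atoms to watch on the way up are C3, O4 and N1. 27% into the stretch of the path in which the bonds change, the electronic energy at B3LYP-D3(BJ)/def2-SVP in the gas phase stands at 65.1 kcal/mol above the minimum at the reactant end of the path; C3-N1 is 2.11 Å long (bond order 0.12), C9-O4 is 2.29 Å long (0.04), C3-O4 is 2.01 Å long (0.55), C9-N1 is 1.52 Å long (0.90).

Where does the transition state lie? The transition state comes at 54% of the stretch of the path in which the bonds change. The blind forecast that the transition state would be central holds: judged by how far the bond changes have come at the transition state, 51% on average (under 40% early, over 60% late), the transition state is central; the per cent of the stretch says where it lies on the way, which is another measure.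

How high is this saddle point? The calculation gives a barrier of 94.2 kcal/mol in electronic energy above the minimum at the reactant end of the path at ωB97M-V/def2-TZVP//B3LYP-D3(BJ)/def2-SVP in the gas phase. Beside that figure stands a barrier of 94.1 kcal/mol in electronic energy above the minimum at the reactant end of the path at B3LYP-D3(BJ)/def2-SVP in the gas phase. The blind forecast of 55.0 kcal/mol for the barrier in electronic energy above the minimum at the reactant end of the path at B3LYP-D3(BJ)/def2-SVP in the gas phase was 39.1 kcal/mol too low.

Do the bonds change together or one after the other? The blind forecast that C3-O4 would change before C3-N1 along the path holds: along the path C3-N1 lags behind C3-O4. C3-O4 reaches half of its change at 31% of the stretch of the path in which the bonds change, and C3-N1 reaches half of its change at 57% of that stretch. Now the overall shape of the path. The blind forecast that the path would run in two stages does not hold: along the path the bonds change in one stage.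

Past the saddle point, attention moves to C9, O4 and N1. 74% into the stretch of the path in which the bonds change, the electronic energy at B3LYP-D3(BJ)/def2-SVP in the gas phase stands at 76.6 kcal/mol above the minimum at the reactant end of the path; C3-N1 is 1.74 Å long (bond order 0.70), C9-O4 is 1.84 Å long (0.63), C3-O4 is 2.35 Å long (0.03), C9-N1 is 1.96 Å long (0.26). At 74% of that stretch the path is not yet at its end: the energy there lies 69.1 kcal/mol above the minimum at the product end of the path. The calculation gives a reaction energy of 7.5 kcal/mol in electronic energy between the minima at the two ends of the path at B3LYP-D3(BJ)/def2-SVP in the gas phase. At this level, the reaction is more uphill than the forecaster's guess of comparable stability suggested.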